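`CC(=O)OCc1ccc([N+:9]#[C-:6])cc1.Cl[c:8]1[n:7][n:10][c:11](Cl)[n:2][n:5]1`

Student: People quote several barriers for one and the same saddle point, so what does "the barrier" of this isocyanide and tetrazine step mean?

Tutor: Let us start with the drawing. C6 is the terminal carbon of the isocyano group, and its neighbour N9 sits on a benzene ring; across that ring stands a methylene carrying the ester group. C8 and C11 lie opposite each other in a six-membered ring of four nitrogens and two carbons, and each carries one chlorine. C8 has N5 and N7 as neighbours, and C11 has N2 and N10. Here is the step: `CC(=O)OCc1ccc([N+:9]#[C-:6])cc1.Cl[c:8]1[n:7][n:10][c:11](Cl)[n:2][n:5]1>>CC(=O)OCc1ccc([N:9]=[C:6]2[C@:8]3(Cl)[N:7]=[N:10][C@@:11]2(Cl)[N:2]=[N:5]3)cc1`. As drawn, from left to right, this step is a [4+1] cycloaddition of an isocyanide to a 1,2,4,5-tetrazine. Two bonds form, C6-C8 and C6-C11, so C6 ends up bonded to both ring carbons. In the product as drawn, N5-N2 and N10-N7 are double bonds, and N9 is doubly bonded to C6.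

Now the open questions. How high is the climb to the saddle point? From which starting point is it counted? Do the same geometries give the same number under other methods? And where does the step lead?

Before any energy, the convention: the level is ωB97M-V/def2-TZVP//B3LYP-D3(BJ)/def2-SVP in the gas phase, the energies are given in electronic energy and a barrier is counted from the separated molecules, unless something else is named. With that convention, this saddle point has a barrier of 14.1 kcal/mol at ωB97M-V/def2-TZVP//B3LYP-D3(BJ)/def2-SVP in the gas phase, in electronic energy, above the separated molecules.

That count starts from the two molecules apart. They also form a complex, which is the minimum at the reactant end of the path, and this minimum is a starting point of its own. Begin the count there and the calculation gives a barrier of 19.4 kcal/mol at ωB97M-V/def2-TZVP//B3LYP-D3(BJ)/def2-SVP in the gas phase, in electronic energy, above the complex of the two partners.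

How far apart do the two zeros lie at the level of the geometries? Counted from the complex of the two partners the barrier in electronic energy at B3LYP-D3(BJ)/def2-SVP in the gas phase is 7.8 kcal/mol higher than counted from the separated molecules. The depth of the complex is no sharp number here: in a double-zeta basis close partners borrow each other's basis functions, and that lowers both the complex and the transition state by a few kcal/mol against the separated molecules.

Now keep the geometries as they stand and change only the method. With the saddle point and the minima on both sides kept as optimised at B3LYP-D3(BJ)/def2-SVP, the barrier in electronic energy above the separated molecules in the gas phase comes to 9.6 kcal/mol at B3LYP-D3(BJ)/def2-SVP, 11.2 kcal/mol at M06-2X/6-311+G(d,p), 4.2 kcal/mol at PBE0-D3(BJ)/def2-SVP, 15.6 kcal/mol at ωB97X-D/def2-TZVP and 14.1 kcal/mol at ωB97M-V/def2-TZVP. Each method can also be set against the level of the geometries. Going from B3LYP-D3(BJ)/def2-SVP to M06-2X/6-311+G(d,p)//B3LYP-D3(BJ)/def2-SVP, in electronic energy in the gas phase, raises the barrier, counted from the separated molecules, by 1.6 kcal/mol. In the next comparison, going from B3LYP-D3(BJ)/def2-SVP to PBE0-D3(BJ)/def2-SVP//B3LYP-D3(BJ)/def2-SVP, in electronic energy in the gas phase, lowers the barrier, counted from the separated molecules, by 5.4 kcal/mol. In the third, going from B3LYP-D3(BJ)/def2-SVP to ωB97X-D/def2-TZVP//B3LYP-D3(BJ)/def2-SVP, in electronic energy in the gas phase, raises the barrier, counted from the separated molecules, by 6.0 kcal/mol.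

Where does the step lead? The path has a 2.4 kcal/mol reaction energy at B3LYP-D3(BJ)/def2-SVP in the gas phase, in electronic energy, between the minima at the two ends of the path. The calculation also finds a -0.5 kcal/mol reaction energy at ωB97M-V/def2-TZVP//B3LYP-D3(BJ)/def2-SVP in the gas phase, in electronic energy, between the minima at the two ends of the path.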